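In `C[O:4][C:9][CH2:7]c1ccco1>>C[O:4]/[CH:9]=[CH:7]/c1ccco1`, the bond to be made is H7-C9 and the bond to be broken is H7-C7. As drawn, from left to right, this step is a 1,2-shift of hydrogen in a singlet carbene. The reactant, `C[O:4][C:9][CH2:7]c1ccco1`, is a carbene whose divalent carbon C9 has two neighbours, O4 of a methoxy group and the methylene carbon C7, and carries no hydrogen. The C7-C9 bond is drawn single on this side. C7 bears H7, a second hydrogen and a furan ring, attached through the ring carbon next to the ring oxygen. H7 passes from C7 to C9. The product, `C[O:4]/[CH:9]=[CH:7]/c1ccco1`, is an enol ether. Its C9 has three neighbours, namely O4, the former H7 and C7, and its C7 bears one hydrogen and the furan ring. The C7-C9 bond rises to a double bond, and the drawing places O4 and the furan ring trans across it. The geometries come from B3LYP-D3(BJ)/def2-SVP and stay the same at both levels; each reaction energy is taken between the reactant and the product, each at its lowest located minimum; all energies are electronic energies in the gas phase. This step's reaction energy is -53.8 kcal/mol at M06-2X/def2-TZVP and -50.7 kcal/mol at ωB97M-V/def2-TZVP; that is a shift of +3.1 kcal/mol. Within the class, over 117 counted steps, the median shift is +2.5 kcal/mol, with eight of ten between +1.8 kcal/mol and +3.1 kcal/mol; this step is among those counted and lies at the upper end of that span. On a further step of the class, its reaction energy at M06-2X/def2-TZVP plus 2.5 kcal/mol stands for the one at ωB97M-V/def2-TZVP, with a margin of 0.7 kcal/mol, as far as that span reaches from the median; the margin is on the shift between the two levels alone, not on how accurate either level is. On this step: -53.8 kcal/mol plus 2.5 kcal/mol gives -51.3 kcal/mol; the calculation at ωB97M-V/def2-TZVP has -50.7 kcal/mol; the difference, 0.6 kcal/mol, is inside the margin.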